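The first thought on seeing `c12c(ccc(c1)C)[nH]c(n2)-[c:2]1[n:3][c:11]([O:9][C:4]([CH:12]=[CH2:13])(C)C)[cH:5][cH:10][cH:1]1>>c1([C:2]2[CH:1]=[CH:10][C@H:5]([CH2:13][CH:12]=[C:4](C)C)[C:11]([N:3]=2)=[O:9])nc2cc(C)ccc2[nH]1` was that giving up the aromatic ring should be costly. Read left to right, the step is the Claisen rearrangement of an allyl aryl ether.

In the reactant, O9 links the ring carbon C11 to C4, a carbon bearing two methyl groups and the alkene carbon C12, whose partner C13 is a methylene end. The ring also carries the benzimidazole substituent on C2. One bond forms, C13-C5, and one breaks, C4-O9. O9-C11 turns into a double bond, and so does C12-C4, while C13-C12 turns into a single bond. The product ring shows a double bond at C2-N3 and another at C10-C1, and C5 in that ring bears one hydrogen and the new side chain.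

The forecaster reasoned that several features would offset the cost to the ring. It thought that the two methyl groups on C4 would stabilise a partial positive charge there and weaken the carbon-oxygen bond. It also argued that they would give a more substituted alkene in the product. The forecaster reasoned that the ring nitrogen next to C11 would make the departing oxygen a better acceptor of negative charge. The electron-poor ring with its benzimidazole substituent should help slightly. Attack at C5 would disrupt the ring all the same. The forecaster concluded that these features would lower the barrier of this step.

For the transition state the forecaster pictured a somewhat dissociative structure. It would resemble an allyl cation paired with a pyridone-like oxy anion. The forecaster reasoned that the tertiary centre would let C4-O9 stretch beyond a normal bond. It expected the forming bond C13-C5 to be long too, since that bond would have to overcome the penalty of disrupting the ring. It guessed that C13-C5 would be slightly longer than C4-O9.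

The height of the barrier is the first question for the calculation. Barriers count from the path's first minimum, in gas-phase electronic energy, except where stated. The structures and energies were computed with OrbMol v2, which is a neural network potential.

The climb comes out as a barrier of 37.6 kcal/mol; the blind forecast of 30.0 kcal/mol for the barrier ended up 7.6 kcal/mol too low. The step as drawn carries a reaction energy of 11.8 kcal/mol between the path's two minima. The barrier belongs to one initial conformer.

The structure at the transition state comes next. The Wiberg bond orders were computed with GFN2-xTB. Within the ring, the saddle point has a C11-C5 bond order of 1.16 at the saddle point, a C5-C10 bond order of 1.29 and a C11-N3 bond order of 1.20. The remaining ring bonds on the list show a C10-C1 bond order of 1.57, a C1-C2 bond order of 1.24 and a C2-N3 bond order of 1.50. At the carbonyl oxygen there is an O9-C11 bond order of 1.47. In the allyl unit, the saddle point has a C12-C4 bond order of 1.40 and a C13-C12 bond order of 1.49. The two bonds that break and form appear there with a C4-O9 bond order of 0.24 and a C13-C5 bond order of 0.32.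

Lengths complete the comparison. The reactant has C4-O9 measuring 1.45 Å at the path's reactant end. The computed saddle point shows a C4-O9 length of 2.16 Å in the transition state; the forecast of 2.40 Å for C4-O9 proved 0.24 Å too long. On the new bond, the product has C13-C5 of length 1.56 Å at the product end. The saddle point shows C13-C5 of length 2.20 Å in the transition state, and the guess of 2.45 Å for C13-C5 proved 0.25 Å too long. The potential approximates ωB97M-V/def2-TZVPD. A correction fitted to DFT on steps of this kind lowered the energy of the saddle point by three tenths of a kcal/mol.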